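A: Seeing `[CH2:5]=[CH:8][CH2:2][O:9][c:4]1ccc[c:1](C=O)[cH:3]1` go to `[CH2:2]=[CH:8][CH2:5][C@@H:3]1[C:4](=[O:9])C=CC=[C:1]1C=O`, the forecaster thought of a sigmatropic shift in an allyl aryl ether. O9-C2 breaks, C3-C5 forms, and the allyl group ends up on the ring carbon next to the one that bears the formyl group.

B: And the product ring carries a ketone at C4 where the ether oxygen was. What did the forecaster make of that for the energy?

A: The forecaster reasoned that the cost of turning the arene into a cyclohexadienone should govern the barrier. It thought that polar effects would count for less.

B: The saddle point asked about is the boat. Did that enter?

A: Yes. The forecaster argued that a boat should suffer from eclipsing between allyl fragment and arene and from poorer overlap, so the barrier was expected to lie above that of a chair. It started from what it thought the chair of the unsubstituted ether would need and put a boat penalty on top.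

B: And the formyl group on C1?

A: The forecaster judged that the group would hamper the new bond at C3 a little, but it thought that conjugation in the dienone would compensate. The net shift from the parent was expected to be small.

B: What about geometry?

A: The forecaster pictured a somewhat dissociative saddle point. The breaking bond should be clearly stretched, and the forming bond was expected to be the longer of the two. The forecaster concluded that breaking would be moderately advanced with the arene only partly changed, so the position along the path should be central.

B: Now the optimised structure. Six of the labelled atoms make up the ring at the saddle point, and C1 stands outside it. Where is the new bond?

A: The calculation has C3-C5 at 2.24 Å at the transition state. On this distance, the forecast of 2.32 Å for C3-C5 came out 0.08 Å too long, which counts as a hit.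

B: And the ether bond, which starts from O9-C2 at 1.42 Å at the reactant end of the path?

A: At the saddle point the structure shows O9-C2 at 2.17 Å at the transition state. The forecast of 2.02 Å for O9-C2 came out 0.15 Å too short, which counts as a hit.

B: Is it a proper saddle point?

A: It has a single imaginary frequency of 360i cm-1.

B: Then the energy. Which convention applies?

A: Throughout, the level is PBE0-D3(BJ)/def2-TZVP//B3LYP-D3(BJ)/def2-SVP in the gas phase and the energies are given in electronic energy with zero-point energy, unless something else is named; a barrier is counted from the minimum at the reactant end of the path. The climb comes out as a barrier in electronic energy with zero-point energy above the minimum at the reactant end of the path at PBE0-D3(BJ)/def2-TZVP//B3LYP-D3(BJ)/def2-SVP in the gas phase that comes to 36.8 kcal/mol. For that quantity, the blind forecast of 38.0 kcal/mol for the barrier in electronic energy with zero-point energy above the minimum at the reactant end of the path at PBE0-D3(BJ)/def2-TZVP//B3LYP-D3(BJ)/def2-SVP in the gas phase came out 1.2 kcal/mol too high, which counts as a hit.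

B: And the other end of the path?

A: The step has a reaction energy of 10.5 kcal/mol in electronic energy with zero-point energy between the minima at the two ends of the path at PBE0-D3(BJ)/def2-TZVP//B3LYP-D3(BJ)/def2-SVP in the gas phase.

B: How far have the two bonds come at the top?

A: A word on definitions: charges are IAO charges and bond orders are Wiberg bond orders in the IAO basis, at B3LYP-D3(BJ)/def2-SVP. By that measure O9-C2 has covered 72% of the way to its product bond order at the transition state, while C3-C5 has covered 37% of the way to its product bond order. Also, on average the two forming and breaking bonds stand at 55% of their change in bond order.

B: So where on the path does the saddle point stand?

A: The blind forecast that the transition state would be central holds: the saddle point is central.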